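Student: How far does the barrier of this step differ from one level of theory to another?

Tutor: Start with the drawing: `CC/[N:8]=[C:4](\C)[N-:5][N+:6]#[C:7]C>>CC[n:8]1[c:7](C)[n:6][n:5][c:4]1C`. On the left, C7 carries a methyl group and stands in a triple bond to N6, which bears the formal plus charge. N5, joined to N6, bears the formal minus charge and is bonded to C4. C4 carries another methyl group and a double bond to N8, and N8 carries an ethyl group. The open chain runs through five atoms, C7, N6, N5, C4 and N8, and each end of it has a substituent. On the right, those five atoms make up a five-membered ring, with both methyl groups and the ethyl group on the atoms that held them in the chain. One bond forms, C7-N8. The step drawn here, read from left to right, is a ring closure of an N-imidoyl nitrile imine to a 4H-1,2,4-triazole.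

The saddle point of this step and the minima on both sides were optimised at B3LYP-D3(BJ)/def2-SVP in the gas phase. Every other level here is a single-point energy on those structures. Three questions are open. How high is the barrier to closing C7-N8? How far does that barrier differ at each of the other levels? And what does the reaction energy come to at each?

Energies are given in electronic energy at B3LYP-D3(BJ)/def2-SVP in the gas phase, unless something else is named, and a barrier is counted from the minimum at the reactant end of the path. Now the shifts, one level at a time. In electronic energy in the gas phase, the change from B3LYP-D3(BJ)/def2-SVP to B3LYP/6-31G(d)//B3LYP-D3(BJ)/def2-SVP moves the barrier, counted from the minimum at the reactant end of the path, by 0.4 kcal/mol, which counts as about the same. For the remaining level, in electronic energy in the gas phase, the change from B3LYP-D3(BJ)/def2-SVP to M06-2X/def2-TZVP//B3LYP-D3(BJ)/def2-SVP moves the barrier, counted from the minimum at the reactant end of the path, by 1.0 kcal/mol, which counts as about the same.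

How high, then, is the climb to the saddle point? The barrier in electronic energy above the minimum at the reactant end of the path in the gas phase, always with the saddle point and the minima on both sides as optimised at B3LYP-D3(BJ)/def2-SVP, comes to 4.5 kcal/mol at B3LYP-D3(BJ)/def2-SVP, 4.9 kcal/mol at B3LYP/6-31G(d) and 5.5 kcal/mol at M06-2X/def2-TZVP.

Now the closed ring. From the open chain to the triazole, the calculation has a -57.7 kcal/mol reaction energy in electronic energy between the minima at the two ends of the path at B3LYP-D3(BJ)/def2-SVP in the gas phase. Next stands a -57.3 kcal/mol reaction energy in electronic energy between the minima at the two ends of the path at B3LYP/6-31G(d)//B3LYP-D3(BJ)/def2-SVP in the gas phase. The remaining single point yields a -60.6 kcal/mol reaction energy in electronic energy between the minima at the two ends of the path at M06-2X/def2-TZVP//B3LYP-D3(BJ)/def2-SVP in the gas phase.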